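`CC(=O)C1(C)CC[C:5](=[O+:4][O-:6])CC1`

C5 is a ring carbon with a methylene group on each side, and it carries O4 through a double bond, while O4 in turn carries O6 at the end of the chain: `CC(=O)C1(C)CC[C:5](=[O+:4][O-:6])CC1>>CC(=O)C1(C)CC[C:5]2(CC1)[O:4][O:6]2`.

The step drawn here, read from left to right, is a closure of a carbonyl oxide to a dioxirane.

On the reactant side, O4 bears a formal positive charge and O6 a formal negative charge. The skeleton of this molecule is a six-membered carbon ring. Across that ring, three ring bonds away from C5 in either direction, stands a carbon bearing a methyl group and an acetyl group. The product is a neutral molecule with a second ring, a three-membered one made of one carbon and two oxygens. C5 is the atom shared by the two rings. On the product side, C5-O6 is the new bond, and it closes the small ring. C5-O4 drops to a single bond, and as drawn no bond is gone from the molecule. C5 ends up with four single bonds: two to its methylene neighbours, one to O4 and one to O6. Neither oxygen on the product side carries a formal charge, and each has two single bonds.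

A reaction energy is the difference between the reactant and the product, each at its lowest located minimum; the two levels differ in how the energy is computed, not in the structures: the geometries are those of B3LYP-D3(BJ)/def2-SVP; electronic energies in the gas phase are used throughout.

The reaction energy of this step is -21.1 kcal/mol at B3LYP-D3(BJ)/def2-SVP, -19.0 kcal/mol at B3LYP-D3(BJ)/def2-TZVP; that is a shift of +2.1 kcal/mol.

Among the 32 steps counted for this class, the same change of level shifts the reaction energy by +2.0 kcal/mol in the median, by +1.1 kcal/mol to +2.6 kcal/mol in eight of ten; this step is among those counted and lies inside that span.

For a further step of this class, the reaction energy at B3LYP-D3(BJ)/def2-TZVP is estimated as the one at B3LYP-D3(BJ)/def2-SVP plus 2.0 kcal/mol, give or take 0.9 kcal/mol, that span's farthest reach from its median; such a margin covers the move from one level to the other and says nothing of the error left at the second.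

For this step the rule yields -21.1 kcal/mol plus 2.0 kcal/mol, that is -19.1 kcal/mol; the value computed at B3LYP-D3(BJ)/def2-TZVP is -19.0 kcal/mol; the two values lie 0.1 kcal/mol apart, inside the margin; if the 2.0 kcal/mol is left out, the gap comes to 2.1 kcal/mol.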